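In `CC[C:4](=[O:7])/[C:3](CC#N)=[C:5](/C)[O:2][C:9](C)=O>>CC/[C:4]([O:7][C:9](C)=O)=[C:3](\CC#N)[C:5](C)=[O:2]`, one bond has to be made, O7-C9, and one has to be broken, O2-C9. The step drawn here, read from left to right, is a 1,5-shift of an acyl group between the two oxygens of an enol ester of a 1,3-dicarbonyl compound. The reactant is an open chain with no ring. Its inner carbon, C3, has three carbon neighbours: C4, C5 and a methylene group that carries the cyano group. C4 is a ketone carbon: it bears an ethyl group and a double bond to O7. C5 is the enol carbon: it bears a methyl group and O2, and a double bond joins it to C3. O2 is the ester oxygen, and it links C5 to C9, the carbonyl carbon of the acetyl group. C9 also bears a methyl group and its own carbonyl oxygen, which has no label and keeps its double bond. As drawn, C4 and O2 stand cis across the C3-C5 double bond. Along the chain of atoms O7, C4, C3, C5 and O2, four further bonds change in the same step: O7-C4 drops to a single bond, C4-C3 rises to a double bond, C3-C5 drops to a single bond, and C5-O2 rises to a double bond. The ethyl group, the methyl group on C5 and the methylene group with its cyano group stay on their carbons. New in the product is the O7-C9 bond: O7 is now the ester oxygen and bears the acetyl group, C4 is the enol carbon, and C5 is the ketone carbon. As drawn, O7 and C5 stand cis across the new C4-C3 double bond. The geometries come from B3LYP-D3(BJ)/def2-SVP; the barriers, electronic energies in the gas phase, count from the reactant at its lowest located minimum. The barrier of this step: 12.8 kcal/mol at B3LYP/def2-SVP; 12.4 kcal/mol at B3LYP-D3(BJ)/def2-SVP; the move, -0.4 kcal/mol. Over 160 steps of the class, computed alike, that change has a median of -0.1 kcal/mol; its middle eight tenths run from -1.7 kcal/mol to +0.3 kcal/mol: this step lies inside that span. A small median move, -0.1 kcal/mol: on a next step of this class computed alike allow for 1.6 kcal/mol around the barrier at B3LYP/def2-SVP with the median added: so near the sum came to the barrier at B3LYP-D3(BJ)/def2-SVP in eight of ten or more of these steps. For this step too the sum came within the allowance: 12.7 kcal/mol, 0.3 kcal/mol from its barrier at B3LYP-D3(BJ)/def2-SVP.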